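`Br[C:2]#[N+:5][O-:6].CO[C:3]1=[CH:9]CCC1=O`

The ring of five atoms in which the bonds change is made up of C2, N5 and O6 from one molecule and C3 and C9 from the other. The first molecule is bromonitrile oxide, `Br[C:2]#[N+:5][O-:6]`, an unbranched chain with bromine on C2, a triple bond between C2 and N5, and O6 at the far end on N5. N5 carries a formal positive charge, O6 a formal negative charge, and the molecule as a whole is neutral. The second molecule is a methoxy-substituted cyclopentenone, `CO[C:3]1=[CH:9]CCC1=O`. Its carbocycle has five members: a carbonyl carbon, two methylene carbons and the two carbons of the double bond. C3 and C9 are those two alkene carbons. C3 bears the methoxy group and is bonded to the carbonyl carbon; C9 bears one hydrogen and is bonded to a methylene carbon. Two bonds form: C2-C9 forms at the carbon end of the chain, and O6-C3 forms at its oxygen end. In the same step C2-N5 drops to a double bond and C9-C3 drops to a single bond. The product, `CO[C@@:3]12[O:6][N:5]=[C:2](Br)[C@@H:9]1CCC2=O`, is a bicycle in which a new isoxazoline ring shares C3 and C9 with a cyclopentanone ring, and the formal charges on N5 and O6 are gone as drawn. Bromine remains on C2, which is double-bonded to N5 and single-bonded to C9. The methoxy group remains on C3, which carries two oxygens, the methoxy oxygen and O6, along with the carbonyl carbon and C9. The ketone stands beside C3 in the product. C9 keeps its hydrogen, and the two methylene carbons link it to the carbonyl carbon. C3 and C9 are both drawn as stereocentres.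

A card of this reaction's class is counted over 34 reactions that we have computed ourselves, each with a path that joins its two ends; each is, as drawn, a 1,3-dipolar cycloaddition of a nitrile oxide to an alkene; all of them pair a nitrile oxide with a cyclic enone, come from parent structures in which the group on the nitrile oxide's carbon and the group on the double-bond carbon beside the carbonyl carbon of the cyclopentenone are varied, and have 10 to 12 non-hydrogen atoms in all. Energies are electronic energies at ωB97M-V/def2-TZVP//B3LYP-D3(BJ)/def2-SVP in the gas phase; a barrier counts from the separated molecules. On the card the middle eight tenths of the barriers run from 8.8 kcal/mol to 15.0 kcal/mol, around a median of 12.2 kcal/mol. The card's test on itself: each member is left out in turn and given the median of the others; the mean absolute error is 2.3 kcal/mol, and 41% of the estimates lie within two kcal/mol. Made without this reaction, the estimate is 12.3 kcal/mol. Its calculated barrier is 8.8 kcal/mol. Among the card's barriers this one lies at the lower edge of the span that holds eight of ten. The estimate missed by 3.5 kcal/mol, too high; that is larger than the card's mean error of 2.3 kcal/mol. At the saddle point, C2-C9: between 2.11 Å and 2.26 Å in eight of ten of the card's reactions, 2.21 Å by the card's estimate, 2.26 Å in the calculation; O6-C3: between 2.16 Å and 2.56 Å in eight of ten of the card's reactions, 2.30 Å by the card's estimate, 2.67 Å in the calculation. By how far its bonds have changed, this is an early transition state.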